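`C[C@:1]1(c2ccncc2)[CH:7]=[CH:6][CH2:4]1`

What has to happen to the bonds when this four-membered ring opens, and how high is the barrier for it?

Four bonds need watching, C1-C4, C1-C7, C6-C4 and C7-C6, and you can find all of them in the labelled reaction: `C[C@:1]1(c2ccncc2)[CH:7]=[CH:6][CH2:4]1>>C/[C:1](c1ccncc1)=[CH:7]/[CH:6]=[CH2:4]`. Read the left side atom by atom. C1 is a quaternary carbon: it carries the methyl group and a pyridine ring, joined through the ring carbon opposite the nitrogen, and it is bonded to C7 and to C4. C7 and C6 each hold one hydrogen and are joined by a double bond. C4 holds two hydrogens and closes the ring back to C1. That makes a ring of four carbons, a cyclobutene.

Now the right side. No atom arrives and none leaves, so the two sides are isomers. C1-C4 breaks, and it is the one bond lost outright. The other three bonds exist on both sides and change their order. C1-C7 rises to a double bond. C6-C4 rises to a double bond. C7-C6 drops to a single bond. Two curved arrows do the bookkeeping: the electron pair of C1-C4 moves in between C1 and C7, and the second pair of the C7-C6 double bond moves in between C6 and C4. Four electrons take part. C4 ends as a terminal methylene, and the open chain of C1, C7, C6 and C4 is a conjugated diene. As drawn, the methyl group and C6 lie on opposite sides of C1-C7.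

How high is the pass between these two structures? That takes a calculation.

Energies are electronic, at B3LYP-D3(BJ)/def2-SVP; the barrier is counted from the minimum at the reactant end of the path; each number in a solvent rests on single points at the gas-phase geometries and is set against the gas phase; 0.5 kcal/mol or less counts as about the same. The calculation finds a barrier of 32.2 kcal/mol in the gas phase. Acetonitrile lowers the barrier by 0.8 kcal/mol in the conductor-like model and lowers it by 0.3 kcal/mol in SMD: the second counts as about the same as in the gas phase. Toluene lowers the barrier by 0.4 kcal/mol in the conductor-like model and raises it by 0.2 kcal/mol in SMD: both count as about the same as in the gas phase. Acetonitrile and toluene leave the barrier about where the other does, 0.4 kcal/mol apart, both in the conductor-like model. C1 keeps its methyl group and its pyridine ring from the left side to the right. The charges are IAO charges. The labelled atoms are C1, C7, C6 and C4, the carbons of the drawn ring, and at them C1-C4 breaks, C1-C7 rises to a double bond, C6-C4 rises to a double bond and C7-C6 drops to a single bond. At the transition state the labelled atoms bear about as much charge, signs aside, as at the reactant end of the path. Of every 100 steps computed alike whose labelled atoms bear about as much charge, signs aside, at the transition state, acetonitrile in the conductor-like model lowers the barrier in 48, leaves it about the same in 35 and raises it in 17: this step is one of the 48 with the lower barrier; in SMD acetonitrile leaves this step's barrier about the same.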